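How high is the barrier of the step `CC[c:6]1o[cH:2][cH:7][cH:3]1.CC(=O)OC[CH:4]=[O:5]>>CC[C@:6]12O[C@H:2]([CH:7]=[CH:3]1)[C@@H:4](COC(C)=O)[O:5]2` at each level of theory applied to it, and how far apart do those levels put it?

In the furan on the left, C6 carries the ethyl group and is bonded to the ring oxygen and to C3, while C2, on the other side of that oxygen, carries a hydrogen. In the aldehyde, C4 carries the acetoxymethyl group and is double-bonded to O5. Two bonds form, C2-C4 and C6-O5. C4-O5 drops to a single bond. C2-C7 drops to a single bond, C3-C6 drops to a single bond, and C7-C3 rises to a double bond.

The step drawn here, read from left to right, is a hetero-Diels-Alder reaction of a diene with a heterodienophile.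

At the saddle point the reacting atoms form a ring of six atoms, and the shape is exo. The saddle point and the minima on both sides were optimised at B3LYP-D3(BJ)/def2-SVP in gas phase, and every other level is a single point on those structures. What barrier does each level give? What reaction energy goes with it? And how large is each shift against the level of the geometry?

What follows is electronic energy at B3LYP-D3(BJ)/def2-SVP in the gas phase, with each barrier counted from the separated molecules, wherever nothing else is named. The step has a barrier that comes to 18.1 kcal/mol above the separated molecules, in electronic energy at B3LYP-D3(BJ)/def2-SVP in the gas phase. A single point on these structures gives a barrier that comes to 24.8 kcal/mol above the separated molecules, in electronic energy at B3LYP/def2-SVP//B3LYP-D3(BJ)/def2-SVP in the gas phase. The second single point comes out with a barrier that comes to 21.5 kcal/mol above the separated molecules, in electronic energy at M06-2X/def2-TZVP//B3LYP-D3(BJ)/def2-SVP in the gas phase.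

Now the reaction energies, taken between the two sides of the step. The optimised structures give a 1.0 kcal/mol reaction energy between the separate, relaxed molecules of the two sides, in electronic energy at B3LYP-D3(BJ)/def2-SVP in the gas phase. The single point named above yields an 8.5 kcal/mol reaction energy between the separate, relaxed molecules of the two sides, in electronic energy at B3LYP/def2-SVP//B3LYP-D3(BJ)/def2-SVP in the gas phase. The second one arrives at a 0.2 kcal/mol reaction energy between the separate, relaxed molecules of the two sides, in electronic energy at M06-2X/def2-TZVP//B3LYP-D3(BJ)/def2-SVP in the gas phase.

Next come the shifts of the barrier, starting with the dispersion term. At B3LYP-D3(BJ)/def2-SVP, in electronic energy, the D3(BJ) dispersion term lowers the barrier, counted from the separated molecules, by 6.7 kcal/mol. For the remaining level, in electronic energy in the gas phase, the change from B3LYP-D3(BJ)/def2-SVP to M06-2X/def2-TZVP//B3LYP-D3(BJ)/def2-SVP raises the barrier, counted from the separated molecules, by 3.4 kcal/mol.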